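In `C[C:8](=O)[O:9]/[CH:5]=[N:2]/c1cccc([N+](=O)[O-])c1` an acetyl group sits on O9, O9 sits on C5, and C5 is joined by a double bond to N2. C5 carries one hydrogen. N2 also carries a benzene ring, and that ring bears a nitro group meta to N2.

The step as drawn is `C[C:8](=O)[O:9]/[CH:5]=[N:2]/c1cccc([N+](=O)[O-])c1>>C[C:8](=O)[N:2](c1cccc([N+](=O)[O-])c1)[CH:5]=[O:9]`. N2-C8 forms and O9-C8 breaks in the same step. C5-O9 rises to a double bond, and C5-N2 drops to a single bond. The acetyl group ends on N2, and C5 ends as a formyl carbon.

The step drawn here, read from left to right, is a Mumm rearrangement.

What should this shift of the acetyl group cost? The forecaster pictured one event with N2, C8, O9 and C5 all bonded at once in a cyclic arrangement. It reasoned that this arrangement would be costly to reach and would give a poor angle of attack on C8. It thought that the nitro group would make N2 a weaker nucleophile and push the barrier up. The forecaster also judged that a reasonably good electrophile at C8 should help, and that O9 becoming a carbonyl oxygen in the same motion should help as well.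

And where should the step end? The forecaster argued that an amide-type linkage would be more stabilised than the starting group. It also reasoned that the new carbon-oxygen double bond would be stronger than the carbon-nitrogen double bond it replaces. A clearly downhill step was therefore expected.

How high is the climb? Unless something else is named, an energy here is an electronic energy at ωB97M-V/def2-TZVP on geometries from B3LYP-D3(BJ)/def2-SVP in the gas phase, and a barrier is counted from the reactant at its lowest located minimum. The calculation assigns the step a barrier of 25.0 kcal/mol in electronic energy above the reactant at its lowest located minimum at ωB97M-V/def2-TZVP//B3LYP-D3(BJ)/def2-SVP in the gas phase. The blind forecast of 30.0 kcal/mol for the barrier in electronic energy above the reactant at its lowest located minimum at ωB97M-V/def2-TZVP//B3LYP-D3(BJ)/def2-SVP in the gas phase was 5.0 kcal/mol too high.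

Does the starting point of the count matter? The path has a minimum of its own at the reactant end. Counted from there, the saddle point stands at a barrier of 20.6 kcal/mol in electronic energy above the minimum at the reactant end of the path at ωB97M-V/def2-TZVP//B3LYP-D3(BJ)/def2-SVP in the gas phase.

What do other levels make of the same structures? With the saddle point and the minima on both sides kept as optimised at B3LYP-D3(BJ)/def2-SVP, the barrier in electronic energy above the reactant at its lowest located minimum in the gas phase comes to 22.2 kcal/mol at B3LYP-D3(BJ)/def2-SVP, 24.3 kcal/mol at B3LYP/6-31G(d), 25.1 kcal/mol at ωB97X-D/def2-SVP, 25.0 kcal/mol at ωB97X-D/def2-TZVP and 25.0 kcal/mol at ωB97M-V/def2-TZVP. Each of three levels can also be set against the level of the geometries. Going from B3LYP-D3(BJ)/def2-SVP to B3LYP/6-31G(d)//B3LYP-D3(BJ)/def2-SVP, in electronic energy in the gas phase, raises the barrier, counted from the reactant at its lowest located minimum, by 2.1 kcal/mol. Next, going from B3LYP-D3(BJ)/def2-SVP to ωB97X-D/def2-SVP//B3LYP-D3(BJ)/def2-SVP, in electronic energy in the gas phase, raises the barrier, counted from the reactant at its lowest located minimum, by 2.9 kcal/mol. Then, going from B3LYP-D3(BJ)/def2-SVP to ωB97X-D/def2-TZVP//B3LYP-D3(BJ)/def2-SVP, in electronic energy in the gas phase, raises the barrier, counted from the reactant at its lowest located minimum, by 2.8 kcal/mol.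

Where does the step lead? The path has a reaction energy of -13.8 kcal/mol in electronic energy between the minima at the two ends of the path at ωB97M-V/def2-TZVP//B3LYP-D3(BJ)/def2-SVP in the gas phase. The same path also has a reaction energy of -15.3 kcal/mol in electronic energy between the minima at the two ends of the path at B3LYP-D3(BJ)/def2-SVP in the gas phase. The two sides have a reaction energy of -10.7 kcal/mol in electronic energy between the separate, relaxed molecules of the two sides at ωB97M-V/def2-TZVP//B3LYP-D3(BJ)/def2-SVP in the gas phase. The blind forecast of -13.0 kcal/mol for the reaction energy in electronic energy between the separate, relaxed molecules of the two sides at ωB97M-V/def2-TZVP//B3LYP-D3(BJ)/def2-SVP in the gas phase was 2.3 kcal/mol too low.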